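Three bonds are at stake in `CCCC(C)(C)[C:4]#[CH:1].C[S:8][OH:3]>>CCCC(C)(C)/[CH:4]=[CH:1]/[S@:8](C)=[O:3]`: C4-H3 and C1-S8 have to be made, and O3-H3 has to be broken. As drawn, from left to right, this step is a syn addition of a sulfenic acid to an alkyne over five centres, giving the vinyl sulfoxide. The alkyne `[CH:1]#[C:4]C(C)(C)CCC` is terminal: C1 is the end carbon and carries one hydrogen, and C4 is the inner carbon, attached to a quaternary carbon that bears two methyl groups and a propyl chain. The sulfenic acid `C[S:8][OH:3]` has a methyl group and O3 on S8, and O3 carries H3, the hydroxyl hydrogen. What is new in the vinyl sulfoxide `CCCC(C)(C)/[CH:4]=[CH:1]/[S@:8](C)=[O:3]` is this: C1 now bears S8 beside its own hydrogen, and C4 bears the former H3 beside the quaternary carbon. C1 and C4 are joined by a double bond, with S8 and the quaternary carbon on opposite sides of it. O3, stripped of H3, is the sulfoxide oxygen, drawn with a double bond to S8, and S8 is a stereocentre.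

Counted from the separated molecules: electronic energies, gas phase, geometries from B3LYP-D3(BJ)/def2-SVP throughout. -0.9 kcal/mol: by so much this step's barrier moves from M06-2X/def2-TZVP, 16.2 kcal/mol, to ωB97M-V/def2-TZVP, 15.3 kcal/mol. The moves of 338 steps computed alike in its class have the median -0.6 kcal/mol; eight of ten are found in the span from -1.1 kcal/mol to -0.3 kcal/mol: this step lies inside that span. What carries over to a next step computed alike is the barrier at M06-2X/def2-TZVP plus the class's median, with an allowance of 0.5 kcal/mol, as an estimate of the barrier at ωB97M-V/def2-TZVP: eight of ten or more of the steps counted came within the allowance. Left as it stands, this step's 16.2 kcal/mol at M06-2X/def2-TZVP lies 0.9 kcal/mol from its barrier at ωB97M-V/def2-TZVP; adding the median gives 15.6 kcal/mol and leaves 0.3 kcal/mol: within the allowance. The 338 steps counted include this step.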